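In `C[C:7](=[O:9])[N:4](C)[Si:6](C)(C)c1ccoc1>>C/[C:7]([O:9][Si:6](C)(C)c1ccoc1)=[N:4]\C` one bond has to form, Si6-O9, and one has to break, Si6-N4. Both belong to the same silicon atom, which carries two methyl groups and a five-membered ring with one oxygen in it. That ring is bound to Si6 through a carbon that is not next to the ring oxygen, and no bond of the ring changes. Si6 has four neighbours on each side of the arrow: three of them stay, and the fourth is N4 on the left and O9 on the right. Two further bonds answer to this exchange. N4-C7 rises to a double bond, and C7-O9 drops to a single bond. C7 keeps the same three neighbours on both sides: its methyl group, N4 and O9. N4 goes from three neighbours to two, keeping its methyl group, and O9 goes from one neighbour to two. The silicon group thus changes its place from N4 to O9, two atoms that are both bonded to C7. Reactant and product contain the same atoms, so they are isomers, and neither is drawn with a formal charge. The reactant is an amide with silicon on its nitrogen. In the product the oxygen holds the silicon, and the carbon-nitrogen double bond is drawn with a fixed geometry: the methyl group on N4 stands on the same side as the methyl group on C7, opposite O9. This is one reaction step, with one saddle point between the two minima. How high does that saddle point lie?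

Each number in a solvent rests on single points at the gas-phase geometries, in electronic energy at B3LYP-D3(BJ)/def2-SVP, and is set against the gas phase; the barrier is counted from the minimum at the reactant end of the path; up to 0.5 kcal/mol counts as about the same. The calculation gives this step a barrier of 18.0 kcal/mol in the gas phase. In acetonitrile the conductor-like model raises the barrier by 0.2 kcal/mol and SMD lowers it by 0.7 kcal/mol: the first counts as about the same as in the gas phase. In toluene the conductor-like model raises the barrier by 0.1 kcal/mol and SMD lowers it by 0.5 kcal/mol: both count as about the same as in the gas phase. Acetonitrile and toluene leave the barrier about where the other does, 0.1 kcal/mol apart, both in the conductor-like model. By charge is meant the IAO charge. The labelled atoms are, as drawn, the silicon Si6, the amide nitrogen N4, the carbonyl carbon C7 and the carbonyl oxygen O9; at them Si6-O9 forms, Si6-N4 breaks, N4-C7 rises to a double bond and C7-O9 drops to a single bond. Signs aside, the labelled atoms bear about as much charge at the transition state as at the reactant end of the path. Take 100 steps computed alike whose labelled atoms bear about as much charge, signs aside, at the transition state: acetonitrile in the conductor-like model lowers the barrier in 46 of them, leaves it about the same in 36 and raises it in 18; this step is among the 36 with about the same barrier; in SMD acetonitrile lowers this step's barrier.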